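`c12n(cc(c1cccc2)C[N:4](CCC[CH2:3][Br:8])CC(=O)OC)Cc1ccc(Cl)cc1`

Two bonds concern you in this step, N4-C3 and C3-Br8, and you read them off the drawn reaction: `c12n(cc(c1cccc2)C[N:4](CCC[CH2:3][Br:8])CC(=O)OC)Cc1ccc(Cl)cc1>>c1cc(ccc1Cl)Cn1cc(c2ccccc12)C[N+:4]1(CCC[CH2:3]1)CC(=O)OC.[Br-:8]`. N4-C3 forms and C3-Br8 breaks. The change drawn is a ring closure in which an amine expels bromide from its own chain. What sits on the reacting atoms? C3 is the terminal carbon of a chain of four carbons, and that chain runs back to N4, with Br8 on C3. N4 carries two further arms: a methylene bearing the methyl ester group, and a methylene joined to the indole ring system, whose ring nitrogen bears a chlorobenzyl group. In the product N4 has four bonds to carbon and a formal positive charge, and Br8 stands apart as bromide. The new ring has five members.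

What do you want to know now? How far apart are N4 and C3 at the saddle point, how far has C3-Br8 stretched there, and how high does the barrier lie? For reference, the calculation places C3-Br8 at 1.96 Å at the path's start and N4-C3 at 1.53 Å at the product end. Between those two pictures stands the saddle point, with lengths of 2.07 Å for N4-C3 and 2.51 Å for C3-Br8 in the transition state. One more measure helps you here: bond orders are of Wiberg's kind, computed with GFN2-xTB. What do the two bonds show on that measure? The optimised structure shows N4-C3 with a bond order of 0.31 at the transition state and C3-Br8 with a bond order of 0.55.

Now for the energy. The source of both geometries and energies is a neural network potential named OrbMol v2. Note that values are gas-phase free energy (low modes treated after Grimme, 298 K, 1 atm), counted from the minimum at the start of the path, where nothing else is named. How high is the climb? The computation shows a barrier of 23.7 kcal/mol. And how do the two sides of the step compare? The step comes with a 3.0 kcal/mol reaction energy between the minima at either end, the products staying together as an ion pair. The barrier rests on a single initial conformer. The potential was fitted to ωB97M-V/def2-TZVPD. The reaction energy is uphill only because nothing solvates the ions in the gas phase: in a polar solvent such a ring closure runs downhill, to the ammonium salt.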